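`COc1ccccc1C[S@@H+:1][SiH2-:6]>>COc1ccccc1C[S:1][SiH3:6]`

`Fc1ccc(C[S@H+:1][SiH2-:6])cc1>>Fc1ccc(C[S:1][SiH3:6])cc1`

Taken from left to right as drawn, each of the two reactions is a shift of a hydrogen from sulfur to silicon in the Lewis adduct of a silylene with a single thiol molecule, the second half of the insertion into the S-H bond, computed in the gas phase.

One single change separates the two structures: the 2-methoxyphenyl member has a methoxy group at the ortho position of its benzene ring, and the 4-fluorophenyl member has a fluorine at the para position of its ring. Positions count from the ring carbon that bears the methylene group.

Left-hand side, same in both members: S1 carries a formal positive charge and holds H1, and Si6 carries a formal negative charge with two hydrogens on it. The adduct is joined through S1-Si6.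

Right-hand side, same in both members: a neutral molecule, with both formal charges gone. S1 now has no hydrogen, and Si6 has three, the former H1 among them. Si6-H1 is the new bond, and S1-H1 is lost.

Now the place of the changed group. The methoxy group and the fluorine both sit on the ring, and the ring hangs on the methylene carbon, which is bonded to S1. Neither group is on an atom whose bonds change, and neither is next to one. Each is further off, at the same ring position on the left-hand and right-hand sides.

For both members the reaction energy is taken between the reactant and the product, each at its lowest located minimum, right-hand side less left-hand side; the four reaction energies are electronic energies, computed for the gas phase; the four numbers rest on the structures optimised at B3LYP-D3(BJ)/def2-SVP; lower means further towards the negative; at 1.0 kcal/mol or less apart, two reaction energies are too close to call.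

At B3LYP/def2-SVP the reaction energy of the 2-methoxyphenyl member is -41.6 kcal/mol and that of the 4-fluorophenyl member -43.8 kcal/mol; the difference comes to 2.2 kcal/mol, and the lower value belongs to the 4-fluorophenyl member.

The reaction energies at B3LYP-D3(BJ)/def2-SVP are -42.8 kcal/mol (the 2-methoxyphenyl member) and -43.7 kcal/mol (the 4-fluorophenyl member): a difference of 0.9 kcal/mol, too close to call.

The difference, the 4-fluorophenyl member's reaction energy less the 2-methoxyphenyl member's, is what a formal exchange would cost or give: the 4-fluorophenyl member's reaction forwards together with the 2-methoxyphenyl member's backwards.

Putting B3LYP-D3(BJ)/def2-SVP in place of B3LYP/def2-SVP shifts the 2-methoxyphenyl member's reaction energy by -1.2 kcal/mol and the 4-fluorophenyl member's by +0.1 kcal/mol; with its sign, the difference is -2.2 kcal/mol before and -0.9 kcal/mol after the change, 1.3 kcal/mol apart.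

Within the class (123 counted pairs from 117 reactions), this change of level shifts a reaction energy by 0.8 kcal/mol and the difference within a pair by 1.1 kcal/mol, median sizes; in eight pairs out of ten the difference changes by at most 2.2 kcal/mol; a lower member can be named at B3LYP/def2-SVP in 53 pairs: at B3LYP-D3(BJ)/def2-SVP the same member is lower in 26, the other in 5, and the call is too close in 22; this pair is one of the pairs counted for the class.

On a further pair from this class, the difference at B3LYP/def2-SVP is kept as the estimate at B3LYP-D3(BJ)/def2-SVP, with 2.2 kcal/mol either way covering eight cases out of ten; the ranking is kept in 26 of 53 ranked pairs; here the difference is no steadier than a single reaction energy, whose median shift is 0.8 kcal/mol against 1.1 kcal/mol; what is measured is the change of level, not the error of either level.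

In this pair the difference changes by 1.3 kcal/mol, within the rule's 2.2 kcal/mol; at B3LYP/def2-SVP the lower reaction energy belongs to the 4-fluorophenyl member; at B3LYP-D3(BJ)/def2-SVP the call is too close.

How often such an estimate holds was counted on some computed cases of the class; for further cases it may hold less often.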